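`CC(C)[C:9]1=[C:3](C(C)(C)C)[O:8][C:5](=[O:2])[C:7]1=[O:10]`

The question is how high the barrier of this step stands, and which number deserves that name.

The ring of the reactant has five atoms: C9, C3, O8, C5 and C7. An isopropyl group sits on C9 and a tert-butyl group sits on C3, and these two carbons share the ring double bond. C7 carries the carbonyl oxygen O10 and C5 carries the carbonyl oxygen O2, so C5 stands between the ring oxygen O8 and the carbonyl carbon C7. The reaction as drawn is `CC(C)[C:9]1=[C:3](C(C)(C)C)[O:8][C:5](=[O:2])[C:7]1=[O:10]>>CC(C)[C:9]([C:3](C(C)(C)C)=[O:8])=[C:7]=[O:10].[C-:5]#[O+:2]`. The step drawn here, read from left to right, is a loss of carbon monoxide from a furan-2,3-dione to an alpha-oxoketene. The bonds O8-C5 and C5-C7 break, and C5 leaves with O2. In the same step O8-C3 rises to a double bond, C7-C9 rises to a double bond and C9-C3 drops to a single bond.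

From the structures, one would expect O8-C5 and C5-C7 to break at once. The forecaster pictured a pericyclic departure of carbon monoxide. The forecaster judged that neither the isopropyl group nor the tert-butyl group would change that mechanism. The forecaster guessed the barrier from the ring type. It reasoned that two sigma bonds would give way to the triple bond of carbon monoxide and two new pi bonds. It expected the reaction to be endothermic.

The level is ωB97M-V/def2-TZVP//B3LYP-D3(BJ)/def2-SVP in the gas phase and the energies are given in electronic energy, unless something else is named; a barrier is counted from the reactant at its lowest located minimum. The calculation gives a 34.0 kcal/mol barrier in electronic energy above the reactant at its lowest located minimum at ωB97M-V/def2-TZVP//B3LYP-D3(BJ)/def2-SVP in the gas phase. The blind forecast of 32.0 kcal/mol for the barrier in electronic energy above the reactant at its lowest located minimum at ωB97M-V/def2-TZVP//B3LYP-D3(BJ)/def2-SVP in the gas phase was 2.0 kcal/mol too low, which counts as a hit.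

The kinds of energy now come one by one. Zero-point energy comes next, with a 31.1 kcal/mol barrier in electronic energy with zero-point energy above the reactant at its lowest located minimum at ωB97M-V/def2-TZVP//B3LYP-D3(BJ)/def2-SVP in the gas phase. Enthalpy stands at a 31.9 kcal/mol barrier in enthalpy above the reactant at its lowest located minimum at ωB97M-V/def2-TZVP//B3LYP-D3(BJ)/def2-SVP in the gas phase. Free energy then brings a 29.7 kcal/mol barrier in free energy (harmonic, 1 atm) above the reactant at its lowest located minimum at ωB97M-V/def2-TZVP//B3LYP-D3(BJ)/def2-SVP in the gas phase. A different treatment of the low modes brings a 30.2 kcal/mol barrier in free energy (low modes after Grimme, 1 atm) above the reactant at its lowest located minimum at ωB97M-V/def2-TZVP//B3LYP-D3(BJ)/def2-SVP in the gas phase. The standard state of a free energy for dissolved species is the reference concentration at which every species is taken to be present. Under that convention the harmonic route gives a 29.7 kcal/mol barrier in free energy (harmonic, 1 M) above the reactant at its lowest located minimum at ωB97M-V/def2-TZVP//B3LYP-D3(BJ)/def2-SVP in the gas phase. The low-mode route gives a 30.2 kcal/mol barrier in free energy (low modes after Grimme, 1 M) above the reactant at its lowest located minimum at ωB97M-V/def2-TZVP//B3LYP-D3(BJ)/def2-SVP in the gas phase.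

The remaining question is where the count begins. A second starting point gives a 34.0 kcal/mol barrier in electronic energy above the minimum at the reactant end of the path at ωB97M-V/def2-TZVP//B3LYP-D3(BJ)/def2-SVP in the gas phase.

The step leads to its products. The path ends with a reaction energy of 16.5 kcal/mol in electronic energy between the minima at the two ends of the path at ωB97M-V/def2-TZVP//B3LYP-D3(BJ)/def2-SVP in the gas phase. The same two minima show a reaction energy of 23.0 kcal/mol in electronic energy between the minima at the two ends of the path at B3LYP-D3(BJ)/def2-SVP in the gas phase. The two sides also show a reaction energy of 14.3 kcal/mol in electronic energy between the separate, relaxed molecules of the two sides at ωB97M-V/def2-TZVP//B3LYP-D3(BJ)/def2-SVP in the gas phase. On the balance of the step, the blind forecast of 8.0 kcal/mol for the reaction energy in electronic energy between the separate, relaxed molecules of the two sides at ωB97M-V/def2-TZVP//B3LYP-D3(BJ)/def2-SVP in the gas phase was 6.3 kcal/mol too low.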